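`C=[CH:1][O:4][CH:8](C)[O:5]C`

Four atoms, C1, O4, C8 and O5, make up the ring of the reacting atoms at the saddle point of this step: `C=[CH:1][O:4][CH:8](C)[O:5]C>>C[CH:8]=[O:4].C=[CH:1][O:5]C`. In this step, as in every member of its class, a carbon-oxygen bond forms, two carbon-oxygen bonds break and a carbon-oxygen single bond becomes a double bond; the members are steps that start from one molecule, all from two public data sets and recomputed here. The sorting looks at the changing bonds and at which of them share an atom, at nothing beyond in the molecule; the members hold up to 10 non-hydrogen atoms.

The one starting molecule, `C=[CH:1][O:4][CH:8](C)[O:5]C`, is an acetal of acetaldehyde whose two oxygens carry different groups. C8 is the acetal carbon: it bears one hydrogen, a methyl group and the two oxygens O4 and O5. O5 links C8 to a methyl group. O4 links C8 to C1, a vinyl carbon that bears one hydrogen and a double bond to a terminal methylene carbon. Two bonds break, C1-O4 and C8-O5, and one forms, C1-O5, between the vinyl carbon and the oxygen of the methoxy group. C8-O4 rises to a double bond. The step splits the one molecule into two. In acetaldehyde, `C[CH:8]=[O:4]`, C8 now bears a carbonyl oxygen, O4, alongside its methyl group and hydrogen. In methyl vinyl ether, `C=[CH:1][O:5]C`, the new C1-O5 bond makes O5 the link between the vinyl carbon and the methyl group, in the place that O4 held on C1.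

B3LYP-D3(BJ)/def2-SVP, gas phase, for energies, geometries and harmonic frequencies alike; in this class one molecule passes through the saddle point, and both barriers count from the minimum at the reactant end of the path. Zero-point energy is what a molecule's vibrations keep at absolute zero; a barrier takes in its change from starting point to saddle point. This step's barrier is 68.7 kcal/mol in electronic energy and 66.0 kcal/mol with zero-point energy: a correction of -2.7 kcal/mol. Counted over 110 of the class's steps, the correction has a median of -2.7 kcal/mol; the middle four fifths reach from -3.4 kcal/mol to -1.6 kcal/mol; the step told here lies inside that range. Taking 2.7 kcal/mol off the electronic barrier of each of these steps gave the one with zero-point energy to within 1.1 kcal/mol in at least four cases in five: the margin to keep. Here: 66.0 kcal/mol with the median correction, 66.0 kcal/mol by the calculation: 0.0 kcal/mol apart, inside the margin.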